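The bonds that have to be made and broken, named by their labelled atoms, can be read from the drawing: `CCC[C:5](=[C:2]=[O:4])[C:6](C)=[O:8].C[C:10]#[CH:1]>>CCC[c:5]1[c:2](=[O:4])[c:10](C)[cH:1][o:8][c:6]1C`. The step drawn here, read from left to right, is a [4+2] cycloaddition of an alpha-oxoketene with an alkyne to a 4H-pyran-4-one. Two bonds are new on the product side: O8-C1 forms and C2-C10 forms. No bond is lost outright, and every atom of the two reactants stands in the one product. The left-hand molecule is a ketene with a propyl chain on C5. An acetyl group is attached at C5 as well, and the oxygen of that group, O8, is one of the two atoms of the ketene that take up a new bond; the other is the ketene carbon C2, which bears O4. The partner molecule is propyne, a terminal alkyne: C1 is the end that bears hydrogen, and C10 is the carbon that bears the methyl group. The product is one molecule with a six-membered ring that holds one oxygen atom. In the drawing, C6-C5 rises to a double bond, O8-C6 drops to a single bond, and C5-C2 drops to a single bond. C1-C10, a triple bond on the left, drops to a double bond in the ring. The product's ring ketone is at C2, with O4 as its oxygen; the methyl group on C10 stands beside that carbonyl carbon, and the methyl group of the former acetyl unit stands on C6, next to O8. A single level serves throughout, B3LYP-D3(BJ)/def2-SVP in the gas phase, for geometries and harmonic frequencies too; the class is one in which two molecules become one; a reaction energy here is the product side's energy less the reactant side's, taken between the separate, relaxed molecules of the two sides; 298.15 K, every species an ideal gas at 1 atm. In electronic energy the reaction energy is -63.6 kcal/mol, in free energy -44.6 kcal/mol: this step's correction comes to +19.0 kcal/mol. By itself the entropy term is +14.9 kcal/mol: of two molecules' translation and rotation only one molecule's is left in the product; beside the entropy term stands +4.1 kcal/mol of zero-point energy and thermal enthalpy. Over all 22,021 computed steps in which two molecules become one, whatever their class, none larger than 28 non-hydrogen atoms, the median of the corrections is +18.1 kcal/mol and four in five fall between +16.1 kcal/mol and +19.7 kcal/mol; so a step of no known class is estimated by its electronic reaction energy plus 18.1 kcal/mol, with 2.0 kcal/mol as the margin. The margin is too narrow for some kinds of joining, though, whose correction is only about 15 kcal/mol. +18.8 kcal/mol is the median correction of 277 counted steps of this one class; four in five of them lie from +17.5 kcal/mol to +20.1 kcal/mol; this step's own correction lies inside that range. With the class known, add 18.8 kcal/mol to a further step's electronic reaction energy to get the one in free energy, with a margin of 1.3 kcal/mol, that range's farthest reach from its median; a margin here is on the correction alone, not on the reaction energy's own accuracy. For this step the count of molecules alone leads to -45.5 kcal/mol, the calculation to -44.6 kcal/mol: a gap of 0.9 kcal/mol, inside the count's margin of 2.0 kcal/mol. By the class's rule the estimate is -63.6 kcal/mol plus 18.8 kcal/mol, or -44.8 kcal/mol: a gap of 0.2 kcal/mol to the computed -44.6 kcal/mol, inside that rule's margin of 1.3 kcal/mol; the nearer estimate is the class's.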